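I start at the reactant end of the path, with two molecules as drawn. The reaction is `[H]/[N:6]=[CH:5]/C.C[CH2:1][C:7](O)(O)[OH:2]>>O[C:7](O)=[O:2].C[CH:5]([NH2:6])[CH2:1]C`. I take the left side apart. One molecule has a carbon-nitrogen double bond, C5 to N6. N6 carries a hydrogen, and C5 carries a methyl group and a hydrogen. The other molecule has a central carbon, C7, with three oxygens on it: two hydroxyl groups and a third hydroxyl whose atoms are O2 and H2. C7 also carries C1, the methylene end of an ethyl group.

Now the right side. C5 holds C1, N6 and its methyl group. N6 holds the former H2. C7 has kept its three oxygens and lost C1. The methyl group on C1 stays where it was. The two other hydroxyl groups on C7 stand unchanged on both sides.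

So I count. Two bonds form: C5-C1 and N6-H2. Two bonds break: C1-C7 and H2-O2. C7-O2 rises to a double bond. C5-N6 drops to a single bond. C1 trades C7 for C5. H2 moves from O2 to N6. The reacting atoms form a ring of six atoms at the transition state: C5, C1, C7, O2, H2, N6.

I hold that count and move on. Two questions stay open. Where on the path does the transition state lie? And do the bonds change together or one after the other?

Before I walk the path I fix my terms. Barriers are counted from the complex of the two partners; unless something else is named they are given in electronic energy, in the gas phase, at B3LYP-D3(BJ)/def2-SVP. Also, by bond order is meant the Wiberg bond order in the IAO basis.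

I take the opening point of the stretch and watch the bonds around H2 and C1. At 2% of the stretch of the path in which the bonds change the electronic energy at B3LYP-D3(BJ)/def2-SVP in the gas phase is 26.8 kcal/mol above the complex of the two partners, with C5-C1 at 2.69 Å (bond order 0.02), N6-H2 at 1.55 Å (0.20), C1-C7 at 1.66 Å (0.92), H2-O2 at 0.99 Å (0.68).

Now I go for the top of the climb. Where does the saddle point sit? The transition state comes at 44% of the stretch of the path in which the bonds change. Judged by how far the bond changes have come, the transition state is central. In the calculation, the transition state carries a barrier in electronic energy above the complex of the two partners at B3LYP-D3(BJ)/def2-SVP in the gas phase that comes to 64.1 kcal/mol. Beside it stands a barrier in electronic energy above the complex of the two partners at ωB97M-V/def2-TZVP//B3LYP-D3(BJ)/def2-SVP in the gas phase that comes to 70.5 kcal/mol.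

Now the second question. I take the two bonds at H2. H2-O2 reaches half of its change at 31% of the stretch of the path in which the bonds change. N6-H2 reaches half of its change at 32% of that stretch. Next come the two carbon bonds, C1-C7 and C5-C1. C1-C7 reaches half of its change at 43% of that stretch. C5-C1 reaches half of its change at 58% of that stretch. Do the bonds change together, then? Along the path N6-H2 changes before C5-C1. Along the path C5-C1 lags behind H2-O2. How many stages does the path have? The path has a single stage.

I walk on to the closing point of the stretch. The same four bonds are what I look at. At 99% of the stretch of the path in which the bonds change the electronic energy at B3LYP-D3(BJ)/def2-SVP in the gas phase is 16.7 kcal/mol above the complex of the two partners, with C5-C1 at 1.85 Å (bond order 0.87), N6-H2 at 1.02 Å (0.87), C1-C7 at 2.68 Å (0.01), H2-O2 at 1.81 Å (0.05). At 99% of that stretch the path is not yet at its end: the energy there lies 32.9 kcal/mol above the minimum at the product end of the path. The whole step carries a -16.2 kcal/mol reaction energy in electronic energy between the minima at the two ends of the path at B3LYP-D3(BJ)/def2-SVP in the gas phase.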